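What goes on in this step, and how high is its barrier?

Start with the groups on the reacting atoms, which you can read straight off the drawing: `CC(C)[C:3]1=[CH:4][C@H:1](C)[C:7](=[O:6])[CH2:2]1>>CC(C)[C:3](/[CH:4]=[CH:1]\C)=[CH2:2].[C-:7]#[O+:6]`. As drawn, from left to right, this step is a cheletropic loss of carbon monoxide from a cyclic ketone to a diene.

The reactant is a ring ketone of five members, and it holds one carbon-carbon double bond in the ring. Walk round it by the labels. C7 is the carbonyl carbon, double-bonded to O6, and its two ring neighbours are C1 and C2. C1 bears a methyl group and one hydrogen, and it is the stereocentre of the molecule. C2 is a methylene carbon with two hydrogens. On its other side C2 is joined to C3, and C3 carries the isopropyl group. C3 is double-bonded to C4, and C4 bears one hydrogen and is bonded to C1.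

Now the changes. Two bonds break, C1-C7 and C2-C7. These are the two ring bonds at the carbonyl carbon, so C7 departs with O6 as carbon monoxide. C7-O6, a double bond in the ketone, is drawn as a triple bond in carbon monoxide, with a formal negative charge on C7 and a formal positive charge on O6. C1-C4 rises to a double bond. C3-C2 rises to a double bond. C4-C3 drops to a single bond. The new diene is an open chain: C2 is now a terminal methylene carbon, and C1 is an alkene carbon bearing its methyl group, drawn cis to C3 across C1-C4.

Barriers from the reactant at its lowest located minimum, in electronic energy, in the gas phase, on geometries optimised at B3LYP-D3(BJ)/def2-SVP. At B3LYP-D3(BJ)/def2-SVP this step's barrier is 57.6 kcal/mol, at B3LYP-D3(BJ)/def2-TZVP 53.9 kcal/mol: a move by -3.7 kcal/mol. Eight of ten of the 378 steps of its class computed alike show a move between -4.0 kcal/mol and -2.7 kcal/mol, with a median of -3.5 kcal/mol: this step lies inside that span. The barrier at B3LYP-D3(BJ)/def2-SVP with the class's median added came within 0.8 kcal/mol of the barrier at B3LYP-D3(BJ)/def2-TZVP in eight of ten or more of these steps: allow for as much on a next step of the class. For this step too the sum came within the allowance: 54.1 kcal/mol, 0.2 kcal/mol from its barrier at B3LYP-D3(BJ)/def2-TZVP.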